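`CC(C)C[C:7](/[CH:2]=[C:9](/C)[O:6][CH:5]=O)=[O:3]>>CC(C)C/[C:7](=[CH:2]/[C:9](C)=[O:6])[O:3][CH:5]=O`

`C/[C:9](=[CH:2]/[C:7](c1ccco1)=[O:3])[O:6][CH:5]=O>>C[C:9](/[CH:2]=[C:7](/c1ccco1)[O:3][CH:5]=O)=[O:6]`

The pair shown is made of two reactions of a single class: from left to right as drawn, a 1,5-shift of an acyl group between the two oxygens of an enol ester of a 1,3-dicarbonyl compound each time.

Both reactions are built on the same chain of atoms, O3, C7, C2, C9 and O6, with a methyl group on C9 and a formyl group whose carbon is C5. On the left-hand side of the isobutyl member and of the 2-furyl member alike stands an enol ester with the formyl group on O6, and O3 is the oxygen of a ketone at C7. On the right-hand side stands the isomeric enol ester with the formyl group on O3, and O6 is the oxygen of a ketone at C9. In both members O3-C5 forms and O6-C5 breaks. C7-C2 rises to a double bond, C9-O6 rises to a double bond, O3-C7 drops to a single bond, and C2-C9 drops to a single bond. The one group that is changed is an isobutyl group in the isobutyl member and a 2-furyl ring in the 2-furyl member. On each side it is bonded directly to C7, an atom whose bonds change. On the left-hand side C7 is the ketone carbon, and C5 is reached from it through C2, C9 and O6. On the right-hand side C7 is the enol carbon, and C5 is reached from it through O3 alone.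

The four reaction energies are computed at B3LYP-D3(BJ)/def2-SVP for the gas phase; right-hand side less left-hand side, taken between the reactant and the product, each at its lowest located minimum: that is either member's reaction energy; reactants and products keep the structures optimised at B3LYP-D3(BJ)/def2-SVP, where their harmonic frequencies are computed as well; lower means further towards the negative; at 1.0 kcal/mol or less apart, two reaction energies are too close to call; free energy is meant at 298.15 K, with each molecule as an ideal gas at 1 atm. In electronic energy the isobutyl member shows a reaction energy of -0.9 kcal/mol, the 2-furyl member one of 0.2 kcal/mol, so that the isobutyl member lies 1.1 kcal/mol lower. In free energy, -1.1 kcal/mol is computed as the reaction energy of the isobutyl member, -0.1 kcal/mol as that of the 2-furyl member: a difference of 1.0 kcal/mol, too close to call. The difference, the 2-furyl member's reaction energy less the isobutyl member's, is what a formal exchange would cost or give: the 2-furyl member's reaction forwards together with the isobutyl member's backwards. Between electronic energy and free energy the shifts in reaction energy are -0.2 kcal/mol for the isobutyl member, -0.3 kcal/mol for the 2-furyl member; that takes the difference from +1.1 kcal/mol to +1.0 kcal/mol: a change of 0.1 kcal/mol. For this class the count runs over 294 pairs, which draw on 224 reactions: the median sizes are 0.4 kcal/mol for the shift of a reaction energy and 0.4 kcal/mol for the change of a difference; in eight pairs out of ten the change stays at 0.8 kcal/mol or less; ranking is possible in electronic energy for 76 pairs: in free energy the ranking comes out the same in 54, opposite in none, too close to call in 22; this pair was itself counted. In the case of one more pair from this class, no correction is applied: the difference in electronic energy is taken over in free energy, and eight times out of ten that misses by 0.8 kcal/mol or less; in 54 of the 76 ranked pairs the lower member stays the same; here the difference is no steadier than a single reaction energy, whose median shift is 0.4 kcal/mol against 0.4 kcal/mol; the accuracy of the harmonic treatment is not what these counts test. This pair: a change of 0.1 kcal/mol in the difference, within the 0.8 kcal/mol that covers eight pairs in ten; and a ranking is possible in electronic energy (the isobutyl member lower) but not in free energy.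

How often such an estimate holds was counted on some computed cases of the class; for further cases it may hold less often.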